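`O=[C:5]([NH2:2])[N:3]1[CH2:8][CH2:6]1`

Let us put the bonds on the board. Three bonds have to break: N2-C5, N3-C8 and N3-C6. One bond has to form: N2-N3. That is the whole ledger of made and broken bonds, and we can read it straight off the labelled reaction, `O=[C:5]([NH2:2])[N:3]1[CH2:8][CH2:6]1>>[CH2:8]=[CH2:6].O=[C:5]=[N:3][NH2:2]`.

Now the structures. The reactant `[NH2:2][C:5](=O)[N:3]1[CH2:8][CH2:6]1` carries a three-membered ring made of N3, C8 and C6. N3 is also joined to the carbonyl carbon C5, and C5 bears the amino nitrogen N2. In the products the two methylene carbons leave as `[CH2:8]=[CH2:6]`, where C8-C6 rises to a double bond. What remains is `[NH2:2][N:3]=[C:5]=O`. There the amino group sits on N3, and C5-N3 rises to a double bond. The amino group has changed its neighbour, and the ring has given up its nitrogen, all in the same step.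

We need a convention for the energies, and here it is: energies are given in electronic energy at B3LYP-D3(BJ)/def2-SVP in the gas phase, unless something else is named, and a barrier is counted from the minimum at the reactant end of the path. The saddle point and the minima on either side of it were optimised at B3LYP-D3(BJ)/def2-SVP, and every other level is a single point on those geometries.

What do we want to know? How high is the barrier for a step that asks for this many bond changes? And how far does that number differ when these geometries are evaluated at another level?

We take the barriers in the order of the names on the board. For this fragmentation, with the saddle point and the minima on both sides kept as optimised at B3LYP-D3(BJ)/def2-SVP, the barrier in electronic energy above the minimum at the reactant end of the path in the gas phase comes to 75.9 kcal/mol at B3LYP-D3(BJ)/def2-SVP, 76.2 kcal/mol at B3LYP/def2-SVP, 81.9 kcal/mol at M06-2X/def2-TZVP and 77.5 kcal/mol at ωB97M-V/def2-TZVP.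

The reaction energies come next, and they get their own corner of the board. At the geometry's own level the fragmentation has a 37.9 kcal/mol reaction energy in electronic energy between the minima at the two ends of the path at B3LYP-D3(BJ)/def2-SVP in the gas phase. Next we write down a 37.3 kcal/mol reaction energy in electronic energy between the minima at the two ends of the path at B3LYP/def2-SVP//B3LYP-D3(BJ)/def2-SVP in the gas phase. Below it comes a 42.4 kcal/mol reaction energy in electronic energy between the minima at the two ends of the path at M06-2X/def2-TZVP//B3LYP-D3(BJ)/def2-SVP in the gas phase. The fourth entry is a 40.7 kcal/mol reaction energy in electronic energy between the minima at the two ends of the path at ωB97M-V/def2-TZVP//B3LYP-D3(BJ)/def2-SVP in the gas phase.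

Now the shifts of the barrier against the geometry's own level, in the same order. For the second name on the board, going from B3LYP-D3(BJ)/def2-SVP to B3LYP/def2-SVP//B3LYP-D3(BJ)/def2-SVP, in electronic energy in the gas phase, moves the barrier, counted from the minimum at the reactant end of the path, by 0.3 kcal/mol, which counts as about the same. For the third, going from B3LYP-D3(BJ)/def2-SVP to M06-2X/def2-TZVP//B3LYP-D3(BJ)/def2-SVP, in electronic energy in the gas phase, raises the barrier, counted from the minimum at the reactant end of the path, by 6.0 kcal/mol. And for the fourth, going from B3LYP-D3(BJ)/def2-SVP to ωB97M-V/def2-TZVP//B3LYP-D3(BJ)/def2-SVP, in electronic energy in the gas phase, raises the barrier, counted from the minimum at the reactant end of the path, by 1.6 kcal/mol.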